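Which bonds have to be made and broken in `C1CC[CH:9]([CH2:1][O:8][CH:2]=[O:5])C1>>[OH:5][CH:2]=[O:8].C1CC[C:9](=[CH2:1])C1`? As drawn, from left to right, this step is an ester pyrolysis (syn elimination of an acid from a carboxylic or carbonic ester). On the left you have one molecule, `[O:5]=[CH:2][O:8][CH2:1][CH:9]1CCCC1`, cyclopentylmethyl formate. On the right you have two: formic acid, `[O:8]=[CH:2][OH:5]`, and methylenecyclopentane, `[CH2:1]=[C:9]1CCCC1`. What is new on the product side? H9-O5 forms. What is gone? H9-C9 breaks and C1-O8 breaks. C9-C1 rises to a double bond, O8-C2 rises to a double bond, and C2-O5 drops to a single bond. Who sits at those atoms? C9 is a member of the five-membered carbon ring and carries H9 and C1. C1 is a methylene carbon between C9 and O8. C2 carries the formyl hydrogen, O5 is the carbonyl oxygen of the formate, and O8 is its ester oxygen. Count H9, O5, C2, O8, C1 and C9 and you have the six atoms of the ring at the transition state. One set of geometries, optimised at B3LYP-D3(BJ)/def2-SVP, serves both levels; electronic energies in the gas phase are used throughout; reaction energies are differences between the separate, relaxed molecules of the two sides. This step's reaction energy reads 17.8 kcal/mol at B3LYP-D3(BJ)/def2-SVP and 15.4 kcal/mol at ωB97M-V/def2-TZVP; that is a shift of -2.4 kcal/mol. For this class (220 counted steps), the same change of level shifts the reaction energy by -2.0 kcal/mol in the median, by -3.3 kcal/mol to -0.9 kcal/mol in eight of ten; this step is among those counted and lies inside that span. On a further step of the class, take 2.0 kcal/mol off its reaction energy at B3LYP-D3(BJ)/def2-SVP to estimate the one at ωB97M-V/def2-TZVP, usually to within 1.3 kcal/mol, as far as that span reaches from the median; the margin is on the shift between the two levels alone, not on how accurate either level is. This step by the rule: 17.8 kcal/mol less 2.0 kcal/mol comes to 15.8 kcal/mol; the calculation at ωB97M-V/def2-TZVP has 15.4 kcal/mol, 0.4 kcal/mol away, inside the margin.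

How often such an estimate holds was counted on some computed cases of the class; for further cases it may hold less often.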